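Two molecules meet here, and the groups on their reacting atoms can be read straight off the drawing: `C[N-:1][N+:4]#[C:9]c1ccc([N+](=O)[O-])cc1.OC[C:8]#[CH:7]>>C[n:1]1[n:4][c:9](-c2ccc([N+](=O)[O-])cc2)[c:8](CO)[cH:7]1`. As drawn, from left to right, this step is a 1,3-dipolar cycloaddition of a nitrile imine to an alkyne.

The nitrile imine carries a methyl group on N1, and that nitrogen bears the formal negative charge. Its neighbour N4 bears the formal positive charge, has no substituent, and is joined to C9 by a triple bond as drawn. C9 carries a para-nitrophenyl ring, attached directly through a ring carbon, with the nitro group opposite that point of attachment. The alkyne is propargyl alcohol. Its terminal carbon C7 carries one hydrogen, and its inner carbon C8 carries the hydroxymethyl group. C8-C7 is the triple bond of this molecule.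

Two bonds form, and each joins one molecule to the other. C9-C8 forms between the carbon bearing the aryl ring and the carbon bearing the hydroxymethyl group. N1-C7 forms between the methylated nitrogen and the carbon with the hydrogen. The drawn product is a pyrazole, a five-membered ring with two nitrogens side by side. In that product, C9-N4 and C8-C7 are drawn as ring bonds, and the formal charges of N1 and N4 are gone.

The level is B3LYP-D3(BJ)/def2-SVP throughout, and the kind of energy is electronic; the zero of every barrier is the separated molecules; every structure stays as optimised in the gas phase; a solvent model changes the energy alone. For this step the calculation gives a barrier of 3.7 kcal/mol in the gas phase and of 4.7 kcal/mol in a conductor-like polarizable continuum model of toluene, and the shift is +1.0 kcal/mol. Looking at all 341 counted steps of this class, the shifts centre on a median of +1.2 kcal/mol, with eight of ten inside +0.8 kcal/mol to +1.7 kcal/mol; this step belongs to those counted and lies within that span. As for a further step of this class, the barrier in the conductor-like model of toluene is estimated as the one in the gas phase plus 1.2 kcal/mol, the margin being 0.5 kcal/mol (so far does the span reach from its median); the margin is as wide as the shift scatters in the class and says nothing of a model's accuracy. On the present step 3.7 kcal/mol plus 1.2 kcal/mol comes out at 4.9 kcal/mol, while the conductor-like model of toluene gives 4.7 kcal/mol, a distance of 0.2 kcal/mol, inside the margin; without the 1.2 kcal/mol of the rule the gap is 1.0 kcal/mol.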